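Which groups sit on or next to the reacting atoms? In the diene `Br[C:9]([CH:4]=[CH2:7])=[CH2:2]`, bromine sits on the inner carbon C9, C4 is the other inner carbon and bears one hydrogen, and C2 and C7 are the two methylene ends. In the thiocarbonyl compound `COC[C:3](C)=[S:1]`, C3 bears a methyl group and a methoxymethyl group and is doubly bonded to S1. The product as drawn is `COC[C@:3]1(C)[CH2:7][CH:4]=[C:9](Br)[CH2:2][S:1]1`.

As drawn, from left to right, this step is a hetero-Diels-Alder reaction of a diene with a thiocarbonyl compound.

Which bonds change? Two bonds form: C7-C3 and C2-S1. C3-S1 drops to a single bond, as do C9-C2 and C7-C4, and C4-C9 rises to a double bond.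

What is new in the product? It holds a six-membered ring with one sulfur atom. Sulfur is now bonded to the methylene end next to the bromine-bearing carbon, and C3, now a stereocentre, bears S1, C7, the methyl group and the methoxymethyl group.

The geometries come from B3LYP-D3(BJ)/def2-SVP; the barriers, electronic energies in the gas phase, count from the separated molecules. This step's numbers are for its exo transition state, which lies above the endo one.

Between B3LYP/def2-SVP and B3LYP-D3(BJ)/def2-SVP this step's barrier moves by -10.5 kcal/mol: from 15.9 kcal/mol to 5.4 kcal/mol.

In its class 148 steps are computed alike, median move -12.4 kcal/mol; eight of ten of those steps lie between -14.7 kcal/mol and -9.6 kcal/mol: this step lies inside that span.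

The rule to carry over to a next step of this class computed alike: barrier at B3LYP/def2-SVP plus the class's median gives the barrier at B3LYP-D3(BJ)/def2-SVP, within 2.8 kcal/mol for eight of ten or more of the steps counted.

The bare distance between this step's two barriers is 10.5 kcal/mol; the median puts the sum at 3.5 kcal/mol, a distance of 1.9 kcal/mol: within the allowance.

This step belongs to the 148 steps counted.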